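The question: in the step `COCC[C:4](C)=[O+:9][BH-:6](C)C>>COCC[C@@H:4](C)[O:9][B:6](C)C`, which bonds change, what stands at the reacting atoms, and how high is the barrier?

The bond to be made is H6-C4, and the bond to be broken is B6-H6. As drawn, from left to right, this step is a hydride shift from boron to carbon in the Lewis adduct of a borane and a carbonyl compound.

The reactant `COCC[C:4](C)=[O+:9][BH-:6](C)C` is a single molecule, and no ring is drawn in it. Its centre is the chain of atoms C4, O9 and B6. C4 is the carbonyl carbon. It is joined to O9 by a double bond, and it carries a methyl group and a two-carbon chain whose end bears a methoxy group. O9 is bonded to both C4 and B6, and it carries a formal positive charge. B6 carries the formal negative charge and has four substituents: O9, H6 and two methyl groups. H6 therefore starts on boron, and the atom that receives it is C4. B6 and C4 are both bonded to O9, so the hydrogen passes between two neighbours of the same oxygen. The methoxy group and the two-carbon chain carry no reacting atom, and they are drawn alike on both sides.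

The product is `COCC[C@@H:4](C)[O:9][B:6](C)C`. Its new bond is H6-C4, and C4 is now a stereocentre bearing the former H6, O9, the methyl group and the chain. C4-O9 drops to a single bond. B6 now bears O9 and two methyl groups, and neither O9 nor B6 carries a formal charge. B6-O9 is drawn as a single bond on both sides.

Electronic energies in the gas phase, barriers from the reactant at its lowest located minimum; both levels on geometries from B3LYP-D3(BJ)/def2-SVP. This step's barrier is 15.4 kcal/mol at B3LYP/def2-SVP and 13.4 kcal/mol at B3LYP-D3(BJ)/def2-SVP: it moves by -2.0 kcal/mol. In its class, 120 steps computed alike, the same change comes to -1.0 kcal/mol in the median and to between -1.9 kcal/mol and -0.5 kcal/mol in eight of ten: this step lies under the lower end of that span. Add the class's median to a barrier at B3LYP/def2-SVP: in eight of ten or more of these steps the sum lay within 0.9 kcal/mol of the barrier at B3LYP-D3(BJ)/def2-SVP; on a next step of the class allow for as much. This step's own sum, 14.4 kcal/mol, misses its barrier at B3LYP-D3(BJ)/def2-SVP by 1.0 kcal/mol: more than the allowance; with nothing added the two barriers lie 2.0 kcal/mol apart; this step is itself among the 120 steps counted.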